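The ring of atoms in which the bonds change holds six atoms at the saddle point of this step, `CS[C:8]([O:3][CH2:5][C:6](C(C)(C)C)=[CH2:7])=[S:2]>>CS[C:8](=[O:3])[S:2][CH2:7][C:6](C(C)(C)C)=[CH2:5]`: S2, C8, O3, C5, C6 and C7, and its shape there is a boat.

As drawn, from left to right, this step is a concerted [3,3] rearrangement of an O-allylic thiono compound to the S-allylic thiolo compound.

What is the starting molecule? It is an open chain with C8 at its centre. C8 is bonded to the thiocarbonyl sulfur S2, to the oxygen O3 and to the sulfur of a methylthio group. O3 is bonded in turn to the methylene carbon C5. C5 is bonded to C6, and C6 is joined by a double bond to the terminal methylene carbon C7. S2 has C8 as its one bonded neighbour.

What is the product? It is again an open chain with C8 at its centre, and the methylthio group stays on that carbon. O3 is now the carbonyl oxygen and has C8 as its one bonded neighbour. S2 is bonded to C8 and to the methylene carbon C7. C7 is bonded to C6, and C6 is joined by a double bond to the terminal methylene carbon C5. The three carbons C5, C6 and C7 have thus exchanged their roles: the chain is attached to the oxygen through C5 in the reactant and to the sulfur through C7 in the product.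

Which bonds are made and lost? S2-C7 forms, and it joins the sulfur to the methylene carbon at the open end of the alkene. O3-C5 breaks, and it parts the oxygen from the other methylene carbon. The drawn double bonds change places as well. C8-O3 rises to a double bond, while S2-C8 drops to a single bond. C5-C6 rises to a double bond, while C6-C7 drops to a single bond.

What does the step carry at its reacting atoms? C5 and C7 each hold two hydrogens in both structures. C6, the carbon between them, carries a tert-butyl group in both structures. C8, the carbon between O3 and S2, carries the methylthio group in both structures.

At B3LYP-D3(BJ)/def2-SVP in the gas phase: electronic energies, counted from the minimum at the reactant end of the path; a bond's progress is the share made of its change in Wiberg bond order between the path's two ends. 24.9 kcal/mol is the barrier, -9.6 kcal/mol the reaction energy. At the saddle point S2-C7 measures 2.61 Å (bond order 0.28) and O3-C5 measures 1.94 Å (bond order 0.40). The 205 steps of its class, computed alike, have a median of 42% for how far the two forming and breaking bonds have come at the saddle point, and eight of ten lie between 40% and 44%; here it is 42% on the mean: this step lies inside that span. Of these steps the half with a reaction energy of -11.7 kcal/mol or under has its saddle points at a median of 41%, the other half at 43%: 2 points apart, the more downhill half the less far along, but step by step the tie is weak (a correlation of +0.47 between reaction energy and progress; under +0.50): in this class the two halves do not part clearly; this step is of the less downhill half. Beside two other classes computed alike, from the most downhill on, each with its median reaction energy and the median of how far the bonds have come at its saddle points: 47 steps of the kind an oxidation of a sulfoxide to a sulfone by a peracid: -64.1 kcal/mol, 24%; this step's own class, 205 steps: -11.7 kcal/mol, 42%; 276 steps of the kind a retro-hetero-Diels-Alder loss of sulfur dioxide from a sultine to a diene: +7.3 kcal/mol, 55%. Of every 100 steps of this step's class 0 have the bond in S2-C7's place further along at the saddle point, 77 the one in O3-C5's place, and in 23 the two are level or no call can be made; in this step O3-C5 is the further along. Within 2 points of the median of this step's class: there lie eight of ten or more of its steps, and so much a next step of the class has to allow for.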